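The step is drawn as `COC(=O)[CH-:4][S@+:6](C)[CH2:3]/[CH:8]=[CH:5]/C(F)F>>COC(=O)[C@H:4]([S:6]C)[C@@H:5](C(F)F)[CH:8]=[CH2:3]`. The step drawn here, read from left to right, is a [2,3]-sigmatropic rearrangement of an allylic sulfonium or ammonium ylide. On the left, C4 carries the formal negative charge and bears a methyl ester group. It is bonded to S6, which carries the formal positive charge and also bears a methyl group and the methylene carbon C3. C3 is joined to C8, and C8 is double-bonded to C5, the alkene carbon that bears the difluoromethyl group. On the right, C4 is still bonded to S6, now a neutral sulfur that keeps its methyl group, and C4 and C5 are each drawn with a defined configuration.

Reading across the arrow, C5-C4 forms and C3-S6 breaks. In the same step, C8-C3 rises to a double bond and C5-C8 drops to a single bond. Does the new carbon-carbon bond form in pace with the loss of the carbon-sulfur bond, or does one of them run ahead? Where between reactant and product does the transition state lie? And what happens to the formal charges on the way there?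

Charges are IAO charges and bond orders are Wiberg bond orders in the IAO basis, at B3LYP-D3(BJ)/def2-SVP. The optimised saddle point, with a single imaginary frequency of 184i cm-1, has lengths of 2.63 Å for C5-C4 and 2.38 Å for C3-S6 at the transition state. For reference, the calculation has C3-S6 measuring 1.94 Å at the reactant end of the path and C5-C4 measuring 1.54 Å at the product end of the path. How far has each bond come? C3-S6 has made 50% of its change in bond order at the transition state, while C5-C4 has made 19% of its change in bond order. Along the path C3-S6 changes before C5-C4, and the path runs in one stage. In the three-carbon chain, the saddle point has a bond order of 1.38 for C8-C3 at the transition state beside a bond order of 1.56 for C5-C8. The two forming and breaking bonds have made 34% of their change in bond order on average, and this is an early transition state.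

The charges answer the third question at the two atoms that carry the formal charges. S6 has a charge of 0.71 e on S6 at the reactant end of the path and then a charge of 0.50 e on S6 at the transition state. C4 has a charge of -0.60 e on C4 at the reactant end of the path and then a charge of -0.46 e on C4 at the transition state.

How high is the climb, and where does the step end? What follows is electronic energy at ωB97M-V/def2-TZVP on geometries from B3LYP-D3(BJ)/def2-SVP in the gas phase wherever nothing else is named, with each barrier counted from the minimum at the reactant end of the path. Reaching the saddle point costs a 12.5 kcal/mol barrier in electronic energy above the minimum at the reactant end of the path at ωB97M-V/def2-TZVP//B3LYP-D3(BJ)/def2-SVP in the gas phase. The path closes with a reaction energy of -34.4 kcal/mol in electronic energy between the minima at the two ends of the path at ωB97M-V/def2-TZVP//B3LYP-D3(BJ)/def2-SVP in the gas phase.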